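Read off the drawn structures, partner A is `[CH2:9]=[CH:6]/[CH:1]=[CH:2]/C#N`, which bears C1, C2, C6 and C9, and partner B is `[CH2:7]=[CH:3][N+](=O)[O-]`, which bears C3 and C7. In partner A a cyano group sits on C2, and the chain of four carbons runs from C2 through C1 and C6 to the unsubstituted methylene end C9. In partner B the nitro group sits on C3, and C7 is a plain methylene end.

Which bonds have to change to reach `N#C[C@@H:2]1[CH:1]=[CH:6][CH2:9][C@H:3]([N+](=O)[O-])[CH2:7]1`? C9-C3 forms and C2-C7 forms, so a ring of six carbons closes. Inside partner A, C9-C6 drops to a single bond, C1-C2 drops to a single bond, and C6-C1 rises to a double bond. In partner B, C3-C7 drops to a single bond. Each new bond joins a carbon that bears a group to a methylene end of the other molecule.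

How does the path run between the two ends? In the calculation, along the path the bonds change in one stage, through an endo transition state in which the reacting atoms form a ring of six atoms.

How long are the two new bonds at that point? In the optimised structure, C9-C3 at the transition state, 2.27 Å, is longer than C2-C7, 2.21 Å. For scale, the finished ring has C9-C3 at 1.54 Å at the product end of the path and C2-C7 at 1.56 Å.

How much bonding is there across these gaps? A word on terms: by bond order is meant the Wiberg bond order in the IAO basis, by charge the IAO charge, at B3LYP-D3(BJ)/def2-SVP. On that measure, the bond order of C9-C3 at the transition state, 0.32, and that of C2-C7, 0.36, are about the same.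

Where between reactants and product does this structure lie? By the same measure, the two forming bonds have made 35% of their change in bond order on average at the transition state, and the transition state is early.

Do electrons pass from one molecule to the other on the way up? At the saddle point, partner A has given up 0.08 e of charge at the transition state, and partner B has taken up 0.08 e of charge at the transition state.

How high is the climb? On conventions, barriers are counted from the separated molecules; unless something else is named they are given in electronic energy, in the gas phase, at ωB97M-V/def2-TZVP//B3LYP-D3(BJ)/def2-SVP. The computed result is a 16.8 kcal/mol barrier in electronic energy above the separated molecules at ωB97M-V/def2-TZVP//B3LYP-D3(BJ)/def2-SVP in the gas phase.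

What does it cost to bend each molecule into shape? As for the split, the 18.7 kcal/mol of electronic energy to distort partner A, the 9.2 kcal/mol of electronic energy to distort partner B and the electronic interaction energy of -17.5 kcal/mol between them add up to the barrier of 10.4 kcal/mol in electronic energy above the separated molecules at B3LYP-D3(BJ)/def2-SVP in the gas phase.

Where does the step end? The ring closure comes out with a reaction energy of -46.5 kcal/mol in electronic energy between the separate, relaxed molecules of the two sides at ωB97M-V/def2-TZVP//B3LYP-D3(BJ)/def2-SVP in the gas phase.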